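`C[Si](C)(C)O[C:2]1=[C:8](C(F)(F)F)[O:4][C:9](=[O:5])[C:1]1=[O:3]`

Notes to self on this one. A trimethylsilyloxy group sits on C2 and a trifluoromethyl group on C8, the two ends of the ring's carbon-carbon double bond; C1, next to C2, carries the carbonyl oxygen O3, and C9 carries the carbonyl oxygen O5 and is tied to the ring oxygen O4. The reaction as drawn is `C[Si](C)(C)O[C:2]1=[C:8](C(F)(F)F)[O:4][C:9](=[O:5])[C:1]1=[O:3]>>C[Si](C)(C)O[C:2]([C:8](C(F)(F)F)=[O:4])=[C:1]=[O:3].[C-:9]#[O+:5]`. The step drawn here, read from left to right, is a loss of carbon monoxide from a furan-2,3-dione to an alpha-oxoketene.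

The reactant, `C[Si](C)(C)O[C:2]1=[C:8](C(F)(F)F)[O:4][C:9](=[O:5])[C:1]1=[O:3]`, is a neutral five-membered ring of four carbons and one oxygen. Going round it: C2, C8, O4, C9, C1, back to C2. The two carbonyl carbons C1 and C9 are neighbours, and C9 with O4 and O5 makes an ester group inside the ring. Two bonds break, both at C9: O4-C9 and C9-C1. Those are the two ring bonds of C9, so C9 ends up bonded to O5 alone, as carbon monoxide, `[C-:9]#[O+:5]`, drawn with a formal minus charge on C9 and a formal plus charge on O5 and a triple bond between them. The ring is open now, and the other product, `C[Si](C)(C)O[C:2](=[C:1]=[O:3])[C:8](=[O:4])C(F)(F)F`, is a chain. New in it: O4-C8 rises to a double bond, which makes C8 a ketone carbon bearing the trifluoromethyl group. C1-C2 rises to a double bond, which gives the ketene end, with C1 bearing just C2 and O3. C2-C8 drops to a single bond, and C2 still bears the trimethylsilyloxy group.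

The geometries come from B3LYP-D3(BJ)/def2-SVP; the barriers, electronic energies in the gas phase, count from the reactant at its lowest located minimum. -0.5 kcal/mol: by so much this step's barrier moves from M06-2X/def2-TZVP, 32.0 kcal/mol, to ωB97M-V/def2-TZVP, 31.5 kcal/mol. The 219 steps of its class computed alike show -1.0 kcal/mol in the median for that change, eight of ten between -1.5 kcal/mol and -0.4 kcal/mol: this step lies inside that span. What to allow for on a next step of this class computed alike: 0.6 kcal/mol around the barrier at M06-2X/def2-TZVP with the class's median added, as in eight of ten or more of these steps. For this step too the sum came within the allowance: 31.0 kcal/mol, 0.5 kcal/mol from its barrier at ωB97M-V/def2-TZVP.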